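How high is the barrier of this step, and how near can a forecast from the structures alone come to it?

Let us start with what the forecaster could see, and what it could not. It had the reaction as drawn, `COC(=O)[C:9]1=[CH:6]C[CH:2]=[CH:1]1.C[CH:7]=[O:3]>>COC(=O)[C:9]1=[CH:1][C@H:2]2C[C@@H:6]1[C@H:7](C)[O:3]2`, and it knew which bonds change. It had no orbital energy, no bond length and no barrier from the calculation. As drawn, from left to right, this step is a hetero-Diels-Alder reaction of a diene with a heterodienophile. Partner A is `COC(=O)[C:9]1=[CH:6]C[CH:2]=[CH:1]1`, which bears C1, C2, C6 and C9, and partner B is `C[CH:7]=[O:3]`, which bears O3 and C7. The drawing tells us a good deal. The ester group stands on C9, and the methyl group stands on C7. Two bonds form, C6-C7 and C2-O3. In the drawing C9-C1 rises to a double bond. C6-C9, C1-C2 and C7-O3 each drop to a single bond.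

Now follow the forecaster's reasoning. The forecaster reasoned that a carbonyl would be a poor partner in the absence of an acid. It reasoned that the orbital match with the diene would be weak. The forecaster thought the ester group on C9 would drain electron density from the diene ends and slow the attack of C6 on C7. The forecaster concluded that the barrier would be high for these reasons. The forecaster argued that the polarized carbonyl would make the two new bonds form unequally. It expected C6-C7 to be the shorter of the two because the main donor-acceptor interaction should lie there. It expected C2-O3 to be clearly longer because the oxygen should only be beginning to engage. The forecaster judged that the rigid ring and a fairly exothermic reaction would put the transition state about midway along the path.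

Now we can turn to the calculation, beginning with the energy. The level is ωB97M-V/def2-TZVP//B3LYP-D3(BJ)/def2-SVP in the gas phase and the energies are given in electronic energy, unless something else is named; a barrier is counted from the separated molecules. The transition state computed for this step is the exo one. For the climb itself, on the geometries optimised at B3LYP-D3(BJ)/def2-SVP, the saddle point's and those of the minima on both sides, the barrier in electronic energy above the separated molecules in the gas phase comes to 19.4 kcal/mol at B3LYP-D3(BJ)/def2-SVP, 18.3 kcal/mol at B3LYP-D3(BJ)/6-31G(d), 16.6 kcal/mol at PBE0-D3(BJ)/def2-SVP, 25.4 kcal/mol at ωB97X-D/def2-TZVP and 23.3 kcal/mol at ωB97M-V/def2-TZVP. The blind forecast of 27.0 kcal/mol for the barrier in electronic energy above the separated molecules at ωB97M-V/def2-TZVP//B3LYP-D3(BJ)/def2-SVP in the gas phase was 3.7 kcal/mol too high.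

Next comes the geometry of the transition state, one forming bond at a time. The optimised structure has C6-C7 measuring 1.96 Å at the transition state. The forecast of 2.05 Å for C6-C7 was 0.09 Å too long, which counts as a hit. Turning to the carbon-oxygen bond, the same structure has C2-O3 measuring 2.09 Å. The forecast of 2.35 Å for C2-O3 was 0.26 Å too long. As a yardstick for both, the path ends with C6-C7 measuring 1.56 Å at the product end of the path and C2-O3 measuring 1.45 Å.

How far have the bonds come at the transition state? Charges are IAO charges and bond orders are Wiberg bond orders in the IAO basis, at B3LYP-D3(BJ)/def2-SVP. The two new bonds show a C6-C7 bond order of 0.51 at the transition state and a C2-O3 bond order of 0.33. The carbon skeleton of the diene shows a C9-C1 bond order of 1.41, a C6-C9 bond order of 1.28 and a C1-C2 bond order of 1.42. Within the carbonyl, the same point has a C7-O3 bond order of 1.40. Charge moves across as well: partner A has given up 0.22 e of charge at the transition state, and partner B has taken up 0.22 e of charge at the transition state. C6-C7 has covered 53% of the way to its product bond order at the transition state, and C2-O3 has covered 36% of the way to its product bond order. On average the two forming bonds stand at 44% of their change in bond order. As for the position along the path, the blind forecast that the transition state would be central holds: this is a central transition state.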